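Question: for the cycloaddition `F/[CH:8]=[CH:5]/[CH:3]=[CH2:2].CC/[CH:6]=[CH:9]/C=O>>CC[C@@H:6]1[CH2:2][CH:3]=[CH:5][C@@H:8](F)[C@H:9]1C=O`, how does the computed barrier depend on the level at which the energy of the optimised structures is evaluated?

Start with the groups on the reacting atoms. In `F/[CH:8]=[CH:5]/[CH:3]=[CH2:2]` the four carbon atoms C2, C3, C5 and C8 form the chain of the diene; C8 bears the fluorine atom and C2 is an unsubstituted methylene end. In `CC/[CH:6]=[CH:9]/C=O` the reacting double bond lies between C6 and C9; C6 bears the ethyl group and C9 bears the aldehyde group. The product `CC[C@@H:6]1[CH2:2][CH:3]=[CH:5][C@@H:8](F)[C@H:9]1C=O` is a ring of six carbon atoms, so the pairing of the ends can be read off directly. C2-C6 forms, which joins the methylene end to the carbon with the ethyl group. C8-C9 forms, which joins the carbon with fluorine to the carbon with the aldehyde group. Inside the diene, C2-C3 drops to a single bond and C5-C8 drops to a single bond, while C3-C5 rises to a double bond. In the other partner, C6-C9 drops to a single bond. At the saddle point the reacting atoms form a ring of six atoms, with the diene s-cis and the approach endo.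

Two things are open. How high is the barrier at the level that gave the geometries? What does each of the other levels give when it is applied as a single point to those same structures?

The convention comes before any energy: the level is B3LYP-D3(BJ)/def2-SVP in the gas phase and the energies are given in electronic energy, unless something else is named; a barrier is counted from the separated molecules. For the approach of the two molecules the optimisation yields a barrier of 11.7 kcal/mol in electronic energy above the separated molecules at B3LYP-D3(BJ)/def2-SVP in the gas phase. Next comes the companion level with the same basis set, where the calculation finds a barrier of 21.9 kcal/mol in electronic energy above the separated molecules at B3LYP/def2-SVP//B3LYP-D3(BJ)/def2-SVP in the gas phase. The single point of the third kind comes out as a barrier of 17.7 kcal/mol in electronic energy above the separated molecules at M06-2X/def2-TZVP//B3LYP-D3(BJ)/def2-SVP in the gas phase. The remaining two levels share a name and differ in basis set; one has a barrier of 15.3 kcal/mol in electronic energy above the separated molecules at ωB97X-D/def2-SVP//B3LYP-D3(BJ)/def2-SVP in the gas phase, and the other has a barrier of 18.1 kcal/mol in electronic energy above the separated molecules at ωB97X-D/6-311+G(d,p)//B3LYP-D3(BJ)/def2-SVP in the gas phase.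

Now the shifts, in the same order of levels. Set against B3LYP-D3(BJ)/def2-SVP, B3LYP/def2-SVP//B3LYP-D3(BJ)/def2-SVP raises the barrier, counted from the separated molecules, by 10.2 kcal/mol, both in electronic energy in the gas phase. Set against B3LYP-D3(BJ)/def2-SVP, M06-2X/def2-TZVP//B3LYP-D3(BJ)/def2-SVP raises the barrier, counted from the separated molecules, by 6.0 kcal/mol, both in electronic energy in the gas phase. Set against B3LYP-D3(BJ)/def2-SVP, ωB97X-D/def2-SVP//B3LYP-D3(BJ)/def2-SVP raises the barrier, counted from the separated molecules, by 3.5 kcal/mol, both in electronic energy in the gas phase. Set against B3LYP-D3(BJ)/def2-SVP, ωB97X-D/6-311+G(d,p)//B3LYP-D3(BJ)/def2-SVP raises the barrier, counted from the separated molecules, by 6.4 kcal/mol, both in electronic energy in the gas phase.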